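The problem as it is set: `COC[C@@H:6](O)[CH2:9]O>>COC/[C:6](O)=[CH:9]/O.[H][H]`. The reactant `COC[C@@H:6](O)[CH2:9]O` gives up two hydrogen atoms from neighbouring carbons, and the product side holds `COC/[C:6](O)=[CH:9]/O` and `[H][H]`. How high is the barrier, and what are the H6-H9, C6-H6 and C9-H9 distances at the transition state? As to convention, energies are given in electronic energy at B97-D3/def2-mSVP in the gas phase, unless something else is named, and a barrier is counted from the reactant as the data set optimised it. The energies at B97-D3/def2-mSVP are those of the data set of Grambow, Pattanaik and Green; the set checked that the motion of the imaginary mode fits the bonds that change and reports no path followed down from the saddle point; bond orders, charges and any energy named at B3LYP-D3(BJ)/def2-SVP are ours, on the data set's geometries.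

What has to be known before anything else? Which bonds change. Reading the drawn structures: C6 carries a hydroxyl group, the methoxymethyl group and H6. C9 carries a hydroxyl group and H9. C6-H6 breaks. C9-H9 breaks. H6-H9 forms. C6-C9 rises to a double bond. The four reacting atoms close a ring of four at the saddle point, so there is a single arrangement to describe and three distances to ask about.

How high should such a barrier stand? The forecaster reasoned that a four-centre loss of two hydrogens is forbidden in the orbital sense and should therefore cost a great deal. It reasoned that the lone pairs on the two oxygens would conjugate with the developing pi bond and should help the transition state somewhat. It thought the bond to hydrogen at the tertiary carbon would be slightly weakened by the methoxymethyl group, so the forecaster expected a value a bit under that of an unsubstituted alkane.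

The calculation gives a 95.6 kcal/mol barrier in electronic energy at B97-D3/def2-mSVP in the gas phase (above the reactant as the data set optimised it). On the barrier, the blind forecast of 96.0 kcal/mol for the barrier in electronic energy at B97-D3/def2-mSVP in the gas phase (above the reactant as the data set optimised it) came out 0.4 kcal/mol too high, which counts as a hit.

A sceptic then asks what lies on the other side of the saddle point. For the two sides the calculation gives a reaction energy of 30.9 kcal/mol in electronic energy at B97-D3/def2-mSVP in the gas phase (between the two sides as the data set optimised them). For the way back it gives a 64.7 kcal/mol reverse barrier in electronic energy at B97-D3/def2-mSVP in the gas phase (above the products as the data set optimised them together, as one complex).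

Now the geometry. How close have the two hydrogens come? The forecaster pictured a compact ring of four and expected the hydrogen-hydrogen distance to be only somewhat beyond that of molecular hydrogen. For reference, the calculation gives an H6-H9 distance of 0.75 Å in the products as the data set optimised them together. At the saddle point it gives an H6-H9 distance of 0.96 Å at the transition state. On this distance, the forecast of 1.03 Å for H6-H9 came out 0.07 Å too long, which counts as a hit.

How stretched are the two bonds from carbon to hydrogen? The forecaster expected C9-H9 to be well stretched but still within a tight ring. The reactant shows a C6-H6 distance of 1.11 Å in the reactant as the data set optimised it and a C9-H9 distance of 1.10 Å. At the saddle point, C6-H6 at the transition state, 1.47 Å, is shorter than C9-H9, 1.80 Å. On C9-H9, the blind forecast of 1.48 Å for C9-H9 at the transition state came out 0.32 Å too short.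

Do the lengths alone tell how much bonding remains? That needs bond orders, and the bond orders are of Wiberg's kind, in the IAO basis and the charges are IAO charges, at B3LYP-D3(BJ)/def2-SVP on the data set's geometries. By that measure, the bond order of C6-H6 at the transition state, 0.41, and that of C9-H9, 0.37, are about the same. The new bond shows a bond order of 0.47 for H6-H9 at the transition state, and the carbon-carbon bond shows a bond order of 1.30 for C6-C9. On how far each has come: H6-H9 stands at 48% of its change in bond order, C6-H6 stands at 55% of its change in bond order, and C9-H9 stands at 61% of its change in bond order. On the position of the saddle point, this is a central transition state.

Is it a proper saddle point? The frequencies show a single imaginary frequency of 1219i cm-1.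

In short: a barrier of 95.6 kcal/mol in electronic energy at B97-D3/def2-mSVP in the gas phase (above the reactant as the data set optimised it); H6-H9 at 0.96 Å and C6-H6 at 1.47 Å and C9-H9 at 1.80 Å at the transition state.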